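`COc1ccc(/[CH:8]=[CH:9]/[O:5][CH2:4][C:7]#[CH:2])cc1>>COc1ccc([C@H:8]([CH:2]=[C:7]=[CH2:4])[CH:9]=[O:5])cc1`

`CC(C)(C)/[CH:8]=[CH:9]/[O:5][CH2:4][C:7]#[CH:2]>>CC(C)(C)[C@H:8]([CH:2]=[C:7]=[CH2:4])[CH:9]=[O:5]`

Each of the two reactions drawn here, read from left to right, is a propargyl Claisen-type [3,3]-sigmatropic rearrangement to an allene.

Same in the 4-methoxyphenyl member and the tert-butyl member: the six-atom chain that does the reacting. C8 and C9 are the alkene carbons, drawn trans, and C9 carries O5. O5 links through the methylene carbon C4 to C7, and C7 is triple-bonded to the terminal carbon C2. So each reactant is an enol ether with a propargyl group on oxygen. Bonds, same for both: C8-C2 forms and O5-C4 breaks. Around them, C9-O5 rises to a double bond, C8-C9 drops to a single bond, C4-C7 rises to a double bond, and C7-C2 goes from a triple bond to a double bond. The one change is the group on C8. In the 4-methoxyphenyl member C8 carries a benzene ring with a methoxy group para to the chain; in the tert-butyl member it carries a quaternary carbon with three methyl groups. Either way the group sits directly on a reacting atom, one that gains a bond to C2. Products: C9 ends up as an aldehyde carbon, C2, C7 and C4 make the allene with C4 as its methylene end, and C8 is a stereocentre holding the group, the aldehyde, the allene and one hydrogen.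

Either member's barrier starts from the reactant at its lowest located minimum; the barriers are told at B3LYP-D3(BJ)/def2-SVP, in the gas phase, all of them; one set of geometries, from B3LYP-D3(BJ)/def2-SVP, serves both kinds of energy, and the harmonic frequencies come from there too; which barrier is the lower is said only for gaps over 1.0 kcal/mol; for the free energies every molecule counts as an ideal gas at 1 atm and 298.15 K.

In electronic energy, the 4-methoxyphenyl member has a barrier of 26.2 kcal/mol and the tert-butyl member one of 28.0 kcal/mol; the 4-methoxyphenyl member's is the lower by 1.8 kcal/mol.

In free energy the calculation gives 25.5 kcal/mol for the 4-methoxyphenyl member and 26.9 kcal/mol for the tert-butyl member: the two lie 1.4 kcal/mol apart, and the 4-methoxyphenyl member has the lower barrier.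

From electronic energy to free energy the 4-methoxyphenyl member's barrier moves by -0.7 kcal/mol and the tert-butyl member's by -1.1 kcal/mol; the gap, the tert-butyl member's barrier less the 4-methoxyphenyl member's, goes from +1.8 kcal/mol to +1.4 kcal/mol: a move of 0.4 kcal/mol.

Taking the counted pairs of the class together, 79 pairs of 54 reactions, by size, the median move is 1.0 kcal/mol for a barrier and 0.5 kcal/mol for a gap, and eight gaps of ten move by 1.0 kcal/mol or less; of the 64 pairs whose gap is called in electronic energy, the order is kept in free energy by 62, turned round by none and too close to call for 2; this pair is among those counted.

With a further pair of the class in view, the gap in electronic energy stands for the gap in free energy, give or take 1.0 kcal/mol in eight cases of ten; the barriers themselves move at least twice as far: 1.0 kcal/mol in the median against 0.5 kcal/mol; these numbers are on the change of the kind of energy alone, not on how true the harmonic treatment is.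

For this pair the gap's move is 0.4 kcal/mol: within the 1.0 kcal/mol of eight in ten; the pair's order holds: the 4-methoxyphenyl member has the lower barrier in electronic energy and in free energy.

How often such an estimate holds was counted on some computed cases of the class; for further cases it may hold less often.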